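Let us start with what is drawn. In `COC(=O)[CH:2]=[N+:9]=[N-:5]` the carbon C2 carries a methyl ester group and a hydrogen, and it is joined through N9 to the terminal nitrogen N5. In `NC(=O)[CH:4]=[CH2:6]` the carbon C4 bears the primary amide group, while C6 is a plain methylene end. The product `COC(=O)[C@H:2]1[N:9]=[N:5][CH2:6][C@H:4]1C(N)=O` is a ring of five atoms as drawn. C2-C4 forms and N5-C6 forms, and C4-C6 and C2-N9 each drop to a single bond. That places the ester-bearing carbon next to the amide-bearing carbon in the ring.

What would we say with no numbers at hand? The forecaster reasoned that the ester group pulls down the filled frontier orbital of the diazo partner. It reasoned that the amide group pulls down the empty orbital of the alkene, so the leading interaction should be only moderately strong. The barrier was expected to sit in the usual range for such additions to activated alkenes. For the reaction energy, the forecaster argued that two pi bonds are traded for two sigma bonds in an unstrained ring, so the step should release energy clearly.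

Now we need a convention: the level is ωB97M-V/def2-TZVP//B3LYP-D3(BJ)/def2-SVP in the gas phase and the energies are given in electronic energy, unless something else is named; a barrier is counted from the separated molecules. For this saddle point we write down a barrier in electronic energy above the separated molecules at ωB97M-V/def2-TZVP//B3LYP-D3(BJ)/def2-SVP in the gas phase that comes to 15.3 kcal/mol. On the height of the climb, the blind forecast of 14.0 kcal/mol for the barrier in electronic energy above the separated molecules at ωB97M-V/def2-TZVP//B3LYP-D3(BJ)/def2-SVP in the gas phase lies 1.3 kcal/mol under the calculated value and counts as a hit. The two sides of the equation are separated by a reaction energy of -31.4 kcal/mol in electronic energy between the separate, relaxed molecules of the two sides at ωB97M-V/def2-TZVP//B3LYP-D3(BJ)/def2-SVP in the gas phase. The blind forecast of -36.0 kcal/mol for the reaction energy in electronic energy between the separate, relaxed molecules of the two sides at ωB97M-V/def2-TZVP//B3LYP-D3(BJ)/def2-SVP in the gas phase lies 4.6 kcal/mol under the calculated value.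

The same saddle point can be quoted in other kinds of energy, and we walk through them in turn. With the vibrations' ground level included, going from electronic energy to electronic energy with zero-point energy at B3LYP-D3(BJ)/def2-SVP in the gas phase raises the barrier, counted from the separated molecules, by 1.9 kcal/mol. Next on the board, going from electronic energy to enthalpy at B3LYP-D3(BJ)/def2-SVP in the gas phase moves the barrier, counted from the separated molecules, by 1.0 kcal/mol, which counts as about the same. Then comes the free energy, where the calculation gives a barrier in free energy (harmonic, 1 atm) above the separated molecules at ωB97M-V/def2-TZVP//B3LYP-D3(BJ)/def2-SVP in the gas phase that comes to 30.8 kcal/mol. Treating the soft vibrations differently, we get a barrier in free energy (low modes after Grimme, 1 atm) above the separated molecules at ωB97M-V/def2-TZVP//B3LYP-D3(BJ)/def2-SVP in the gas phase that comes to 31.4 kcal/mol. The standard state of a free energy for dissolved species is a fixed concentration of one mole per litre for each species, in place of a fixed pressure of the gas. With that convention we find a barrier in free energy (harmonic, 1 M) above the separated molecules at ωB97M-V/def2-TZVP//B3LYP-D3(BJ)/def2-SVP in the gas phase that comes to 28.9 kcal/mol.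

Last, we keep the geometries and change the functional: on the geometries optimised at B3LYP-D3(BJ)/def2-SVP, the saddle point's and those of the minima on both sides, the barrier in electronic energy above the separated molecules in the gas phase comes to 10.1 kcal/mol at B3LYP-D3(BJ)/def2-SVP, 14.3 kcal/mol at M06-2X/6-311+G(d,p), 12.8 kcal/mol at PBE0-D3(BJ)/def2-TZVP, 18.2 kcal/mol at ωB97X-D/def2-TZVP and 15.3 kcal/mol at ωB97M-V/def2-TZVP. Taking one of these shifts on its own, set against B3LYP-D3(BJ)/def2-SVP, ωB97X-D/def2-TZVP//B3LYP-D3(BJ)/def2-SVP raises the barrier, counted from the separated molecules, by 8.1 kcal/mol, both in electronic energy in the gas phase.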